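Student: Which bonds change in `COC(=O)[c:4]1[n:5][n:9][cH:7][n:2][n:11]1.OC[C:3]#[CH:1]>>COC(=O)[C@@:4]12[N:5]=[N:9][C@@H:7]([N:2]=[N:11]1)[CH:1]=[C:3]2CO`, and what does the calculation say about this step?

Tutor: C4-C3 and C7-C1 are the two bonds that have to be made. The step drawn here, read from left to right, is a Diels-Alder reaction of an azine with an alkyne. On the left stand two molecules. One is a tetrazine, a six-membered ring of four nitrogen atoms and two carbon atoms, carrying a methyl ester group. The other is propargyl alcohol, an alkyne with a hydrogen at one end. In the tetrazine, the ester group stands on C4 and a hydrogen on C7. In the alkyne, C3 carries the hydroxymethyl group and C1 carries a hydrogen. Nothing breaks outright: every pair of atoms bonded on the left is still bonded on the right. C4-N5, C4-N11, N2-C7 and N9-C7 each drops to a single bond. N5-N9 and N11-N2 each rises to a double bond. The triple bond C3-C1 drops to a double bond. The product is one bicyclic molecule with C4 and C7 as its bridgeheads, linked by three bridges of two atoms each: N5-N9, N11-N2 and C3-C1.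

The geometries come from B3LYP-D3(BJ)/def2-SVP and stay the same at both levels; each reaction energy is taken between the separate, relaxed molecules of the two sides; the energies are electronic, in the gas phase. The reaction energy of this step is -48.9 kcal/mol at B3LYP-D3(BJ)/def2-SVP, -42.5 kcal/mol at B3LYP-D3(BJ)/def2-TZVP; that is a shift of +6.4 kcal/mol. Within the class, over 182 counted steps, the shift has its median at +5.2 kcal/mol; +4.1 kcal/mol to +6.1 kcal/mol holds eight of ten; this step is among those counted and lies over that span. On a further step of the class, add 5.2 kcal/mol to its reaction energy at B3LYP-D3(BJ)/def2-SVP to estimate the one at B3LYP-D3(BJ)/def2-TZVP, with a margin of 1.1 kcal/mol (how far that span reaches from its median); such a margin covers the move from one level to the other and says nothing of the error left at the second. This step by the rule: -48.9 kcal/mol plus 5.2 kcal/mol comes to -43.7 kcal/mol; the calculation at B3LYP-D3(BJ)/def2-TZVP has -42.5 kcal/mol; the difference, 1.2 kcal/mol, is outside the margin; without the median shift the two values lie 6.4 kcal/mol apart.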